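On a first look at the two structures the forecaster pictured a diazo unit in one molecule and a triple bond in the other. The reaction as drawn is `C[C:7](C)=[N+:3]=[N-:2].C[C:1]#[C:4]CO>>C[C:7]1(C)[N:3]=[N:2][C:1](C)=[C:4]1CO`. As drawn, from left to right, this step is a 1,3-dipolar cycloaddition of a diazo compound to an alkyne. Partner A is `C[C:7](C)=[N+:3]=[N-:2]`, which bears N2, N3 and C7, and partner B is `C[C:1]#[C:4]CO`, which bears C1 and C4. In partner A, C7 carries two methyl groups and N2 is the terminal nitrogen. In partner B, C1 carries a methyl group and C4 the hydroxymethyl group. Two bonds form, C7-C4 and N2-C1, and a ring of five atoms closes. In that ring C7-N3 drops to a single bond and C4-C1 drops to a double bond.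

The forecaster reasoned that trading two pi bonds for two sigma bonds and a new ring would release much energy. The forecaster concluded that the transition state should be early, with both forming bonds still long. The forecaster thought that the two methyl groups would make C7 the more nucleophilic end of the diazo unit. N2 was thought to be the electrophilic end. The forecaster judged the alkyne to be weakly polarized and expected C7-C4 to be the shorter forming bond. The methyl groups on C7 should also press against the hydroxymethyl group on C4 and keep C7-C4 from being very short. For the height of the climb, the forecaster argued that an internal alkyne with no strong acceptor would be a sluggish partner. The forecaster concluded that the barrier would lie toward the upper end of its range.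

The saddle point carries a single imaginary frequency of 404i cm-1, and the path runs in one stage. How long are the forming bonds there? The optimised structure has C7-C4 measuring 2.32 Å at the transition state; the forecast of 2.30 Å for C7-C4 is 0.02 Å shorter than the calculated value and counts as a hit. The partner bond on the nitrogen side shows N2-C1 measuring 2.29 Å, and the forecast of 2.50 Å for N2-C1 is 0.21 Å longer than the calculated value. The path ends with C7-C4 measuring 1.51 Å at the product end of the path and N2-C1 measuring 1.44 Å.

How far have the bonds come at the saddle point? By bond order is meant the Wiberg bond order in the IAO basis, by charge the IAO charge, at B3LYP-D3(BJ)/def2-SVP. The two new contacts stand at C7-C4 with a bond order of 0.27 at the transition state and N2-C1 with a bond order of 0.25. The other ring bonds stand at C7-N3 with a bond order of 1.29, C4-C1 with a bond order of 2.49 and N3-N2 with a bond order of 2.27. The calculation assigns the step a synchronicity of 0.92 at the transition state. The two forming bonds have made 25% of their change in bond order on average at the transition state. The blind forecast that the transition state would be early holds: this is an early transition state. Between the two molecules, partner A has given up 0.11 e of charge at the transition state, and partner B has taken up 0.11 e of charge at the transition state.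

Next comes the energy. Unless something else is named, an energy here is an electronic energy at ωB97M-V/def2-TZVP on geometries from B3LYP-D3(BJ)/def2-SVP in the gas phase and a barrier is counted from the separated molecules. Overall the step has a reaction energy of -60.6 kcal/mol between the separate, relaxed molecules of the two sides, in electronic energy at ωB97M-V/def2-TZVP//B3LYP-D3(BJ)/def2-SVP in the gas phase. What does the climb cost each partner? The electronic distortion energy of partner B at B3LYP-D3(BJ)/def2-SVP in the gas phase, 10.5 kcal/mol, is smaller than that of partner A, 15.7 kcal/mol. Against that cost stands an electronic interaction energy of -15.4 kcal/mol between the two distorted partners at the transition state at B3LYP-D3(BJ)/def2-SVP in the gas phase. The 15.7 kcal/mol of electronic energy to distort partner A, the 10.5 kcal/mol of electronic energy to distort partner B and the electronic interaction energy of -15.4 kcal/mol between them add up to the barrier of 10.8 kcal/mol in electronic energy above the separated molecules at B3LYP-D3(BJ)/def2-SVP in the gas phase. How high is the climb at the upper level named above? The computed answer is a 13.6 kcal/mol barrier above the separated molecules, in electronic energy at ωB97M-V/def2-TZVP//B3LYP-D3(BJ)/def2-SVP in the gas phase. The blind forecast of 19.0 kcal/mol for the barrier in electronic energy above the separated molecules at ωB97M-V/def2-TZVP//B3LYP-D3(BJ)/def2-SVP in the gas phase lies 5.4 kcal/mol over the calculated value.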